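Two bonds have to form and two have to break in the step `C[O:4][C:9](C)(C)[C@@H:5](N)[CH2:1]N>>C[O:4][C@@H:5](N)[C:9](C)(C)[CH2:1]N`: C9-C1 forms and C5-O4 forms, while C5-C1 breaks and C9-O4 breaks. The steps of one class all share one pattern of changing bonds between the same elements; in this step a carbon-carbon bond forms, a carbon-oxygen bond forms, a carbon-carbon bond breaks and a carbon-oxygen bond breaks; the members are steps that start from one molecule, taken from two public data sets and computed anew. The sorting looks at the changing bonds and at which of them share an atom, at nothing beyond in the molecule; the members hold up to 10 non-hydrogen atoms. The reactant is an open-chain diamine and methyl ether. Its carbon C1 is a methylene group that bears a primary amino group and is bonded to C5. C5 carries one hydrogen and a second primary amino group, and it is a stereocentre as drawn. C9, its neighbour, bears no hydrogen: it carries two methyl groups and the oxygen O4, and O4 carries a methyl group of its own. Each of the neighbouring carbons C5 and C9 gives up one substituent to the other: C5 the aminomethyl group that contains C1, C9 the methoxy group that contains O4. At the saddle point C1, C5, C9 and O4 form a ring of four atoms. In the product C5 holds O4 and the amino group on one carbon, next to its hydrogen, and C9 now bears C1 beside its two methyl groups. Geometries from B3LYP-D3(BJ)/def2-SVP; on them electronic energies in the gas phase, barriers from the minimum at the reactant end of the path. Between M06-2X/def2-TZVP and ωB97M-V/def2-TZVP this step's barrier moves by -1.1 kcal/mol: from 89.1 kcal/mol to 88.0 kcal/mol. The 95 steps of its class computed alike show -1.0 kcal/mol in the median for that change, eight of ten between -2.8 kcal/mol and -0.1 kcal/mol: this step lies inside that span. Here the allowance outweighs the class's median move, -1.0 kcal/mol; take the barrier at M06-2X/def2-TZVP of a next step computed alike and add the median of its class; the barrier at ωB97M-V/def2-TZVP should lie within 1.8 kcal/mol of that: the sum lay that near in eight of ten or more of the steps counted. If nothing is added, this step's barrier at M06-2X/def2-TZVP is 1.1 kcal/mol off the one at ωB97M-V/def2-TZVP; the sum with the median, 88.1 kcal/mol, is 0.1 kcal/mol off, within the allowance. This step is itself among the 95 steps counted.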